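`COC(=O)Oc1ccc([C:9]#[N+:8][S-:1])cc1.[CH:5]#[CH:3]`

The carbon end of the nitrile sulfide, C9, carries a benzene ring, and the ring position para to C9 bears the oxygen of a methyl carbonate group. N8 stands next to C9 with a formal positive charge, and S1, at the other end of this three-atom chain, carries a formal negative charge and no further substituent. The partner is acetylene, in which C3 and C5 each bear one hydrogen, so its two ends are alike as drawn. The reaction as drawn is `COC(=O)Oc1ccc([C:9]#[N+:8][S-:1])cc1.[CH:5]#[CH:3]>>COC(=O)Oc1ccc(-[c:9]2[n:8][s:1][cH:3][cH:5]2)cc1`. The step drawn here, read from left to right, is a 1,3-dipolar cycloaddition of a nitrile sulfide to an alkyne. The nitrile sulfide supplies the chain of C9, N8 and S1, and the alkyne supplies C5 and C3. Two bonds form: C9-C5 joins the aryl-bearing carbon to one alkyne carbon, and S1-C3 joins the sulfur to the other. C9-N8 and C5-C3 are both drawn as triple bonds on the left and as ring bonds on the right. The methyl carbonate group stands outside these changes, with the same connections on both sides of the arrow, and the benzene ring stays attached at C9. The formal charges on N8 and S1 are absent from the drawn product, which is a neutral molecule with a new five-membered isothiazole ring carrying the aryl group. In this ring C9 bears the aryl group, C5 and C3 each bear one hydrogen, and N8 and S1 are ring atoms with nothing further attached. Gas phase, electronic energies, barriers from the separated molecules; the geometries come from B3LYP-D3(BJ)/def2-SVP. This step's barrier is 6.5 kcal/mol at B3LYP-D3(BJ)/def2-SVP and 8.3 kcal/mol at B3LYP-D3(BJ)/def2-TZVP: it moves by +1.8 kcal/mol. Of its class 298 steps are computed alike: for them that move has a median of +2.4 kcal/mol, and eight of ten lie between +1.8 kcal/mol and +3.4 kcal/mol: this step lies at the lower edge of that span. The barrier at B3LYP-D3(BJ)/def2-SVP with the class's median added came within 1.0 kcal/mol of the barrier at B3LYP-D3(BJ)/def2-TZVP in eight of ten or more of these steps: allow for as much on a next step of the class. For this step too the sum came within the allowance: 8.9 kcal/mol, 0.6 kcal/mol from its barrier at B3LYP-D3(BJ)/def2-TZVP.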